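The forecaster thought of a ring closing across the alkene as soon as it saw `C1CC1[N+:7](=[CH2:2])[O-:8].C[C:3]1=[C:9](C)C(=O)OC1=O>>C[C@:3]12C(=O)OC(=O)[C@@:9]1(C)[O:8][N:7](C1CC1)[CH2:2]2`. The step drawn here, read from left to right, is a 1,3-dipolar cycloaddition of a nitrone to an alkene. Partner A is `[CH2:2]=[N+:7]([O-:8])C1CC1`, which bears C2, N7 and O8, and partner B is `C[C:3]1=[C:9](C)C(=O)OC1=O`, which bears C3 and C9.

Start with what the drawing shows. In partner A, C2 is a methylene end joined to N7 by a double bond, N7 carries the positive charge and a cyclopropyl group, and O8 carries the negative charge. In partner B, C3 and C9 are joined by the double bond of a five-membered anhydride ring, and each of them bears one methyl group and one carbonyl carbon. Neither C3 nor C9 has a hydrogen, on either side of the arrow. Two bonds form, C2-C3 and O8-C9, and the new ring holds C2, N7, O8, C9 and C3. The anhydride ring stays, and in the product it shares C3 and C9 with the new ring.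

The forecaster reasoned that the alkene would be short of electrons, with a carbonyl group on each side of it. It expected the nitrone carbon C2 to attack C3 with more of its bond made than the oxygen end. The forecaster mistook O8 for the less nucleophilic end of the dipole, though in a nitrone the oxygen is the more nucleophilic end, and it expected the carbon-oxygen contact to be the weaker and longer one. The forecaster reasoned that C3 and C9 would offer no bias, with a methyl group and a carbonyl on each. It expected the two bonds to differ only through the carbon and oxygen ends of partner A, and it judged that this difference should be moderate. The forecaster thought that building two quaternary carbons at once should cost more than addition to a disubstituted alkene would. It reasoned that the open methylene end of partner A should help. From that cost and that help, the forecaster inferred a height for the barrier. The forecaster pictured a central transition state, and it guessed a length for each new bond, with the carbon-oxygen contact the longer.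

Now the calculation. Energies are given in electronic energy at PBE0-D3(BJ)/def2-TZVP//B3LYP-D3(BJ)/def2-SVP in the gas phase and a barrier is counted from the separated molecules, unless something else is named. This step's numbers are for its exo transition state. The calculation first offers a barrier that comes to 7.3 kcal/mol in electronic energy above the separated molecules at B3LYP-D3(BJ)/def2-SVP in the gas phase. Its final word on the climb is a barrier that comes to 10.8 kcal/mol in electronic energy above the separated molecules at PBE0-D3(BJ)/def2-TZVP//B3LYP-D3(BJ)/def2-SVP in the gas phase. The blind forecast of 15.5 kcal/mol for the barrier in electronic energy above the separated molecules at PBE0-D3(BJ)/def2-TZVP//B3LYP-D3(BJ)/def2-SVP in the gas phase came out 4.7 kcal/mol too high.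

What goes into that climb? Getting the molecules into shape takes 18.3 kcal/mol of electronic energy to distort partner A into its transition-state shape at B3LYP-D3(BJ)/def2-SVP in the gas phase. For the other molecule the figure is 16.4 kcal/mol of electronic energy to distort partner B into its transition-state shape at B3LYP-D3(BJ)/def2-SVP in the gas phase. Once both are bent, they meet with an electronic interaction energy of -27.5 kcal/mol between the two distorted partners at the transition state at B3LYP-D3(BJ)/def2-SVP in the gas phase. The whole step comes out at a reaction energy that comes to -26.4 kcal/mol in electronic energy between the separate, relaxed molecules of the two sides at PBE0-D3(BJ)/def2-TZVP//B3LYP-D3(BJ)/def2-SVP in the gas phase.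

Next comes the geometry of the saddle point. The optimised structure has C2-C3 at 2.02 Å at the transition state; the forecast of 2.15 Å for C2-C3 came out 0.13 Å too long, which counts as a hit. At the oxygen end stands O8-C9 at 2.06 Å. The forecast of 2.32 Å for O8-C9 came out 0.26 Å too long. For comparison, the finished ring has C2-C3 at 1.57 Å at the product end of the path and O8-C9 at 1.45 Å.

Bonding can be counted as well as measured. Bond orders are Wiberg bond orders in the IAO basis and charges are IAO charges, at B3LYP-D3(BJ)/def2-SVP. The new contacts carry C2-C3 with a bond order of 0.49 at the transition state and O8-C9 with a bond order of 0.38. The bonds of the starting molecules stand at C2-N7 with a bond order of 1.29, C3-C9 with a bond order of 1.28 and N7-O8 with a bond order of 1.21. Along the path the bonds change in one stage. How far have the two new bonds come? C2-C3 stands at 52% of its change in bond order at the transition state, and O8-C9 stands at 41% of its change in bond order. On average the two forming bonds stand at 47% of their change in bond order. The blind forecast that the transition state would be central holds: this is a central transition state.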